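How large is the correction between the two reaction energies of this step, and what sign does it carry?

Let us begin with the groups at the reacting atoms, as drawn. On the left stands `C=CC[N:2]=[N+:8]=[N-:5]`, an allyl azide: its allyl group sits on N2, one end of the chain of three nitrogens N2, N8 and N5. Beside it stands `Fc1cccc([C:9]#[CH:4])c1`, a terminal alkyne: a phenyl ring with fluorine at the meta position sits on C9, and C4 carries a hydrogen. On the right stands one molecule, `C=CC[n:2]1[n:8][n:5][cH:4][c:9]1-c1cccc(F)c1`. As drawn, from left to right, this step is a 1,3-dipolar cycloaddition of an azide to an alkyne.

Now compare the two sides, bond by bond. Two bonds form. The new bond N2-C9 joins the nitrogen bearing the allyl group to the carbon bearing the fluorophenyl ring. The new bond N5-C4 joins the end nitrogen of the azide to the carbon bearing the hydrogen. The product's ring has five members, three nitrogens and two carbons. The bond C9-C4, drawn triple in the alkyne, is no longer triple in the product. The bonds N2-N8 and N8-N5, both drawn double in the azide, are ring bonds on the right. The azide is drawn with a formal plus charge on N8 and a formal minus charge on N5, and the product is drawn with no formal charges.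

Both reaction energies are taken between the separate, relaxed molecules of the two sides, the reactant side's energy being taken off the product side's; the geometries, the harmonic frequencies and the energies all come from one level, B3LYP-D3(BJ)/def2-SVP in the gas phase; throughout this class two molecules become one. This step's reaction energy is -75.3 kcal/mol in electronic energy and -70.3 kcal/mol with zero-point energy: a correction of +5.0 kcal/mol. Zero-point energy is what vibrations hold even at absolute zero; two molecules end as one, so free motion has turned into further vibrations, and the product side holds more zero-point energy. Leaving the class aside and counting all 22,029 computed steps in which two molecules become one, none larger than 28 non-hydrogen atoms, the correction has a median of +4.5 kcal/mol, and four in five lie between +3.4 kcal/mol and +5.6 kcal/mol; a step of an unknown class can go by this: add 4.5 kcal/mol to its electronic reaction energy, give or take 1.1 kcal/mol. That margin comes from the classes counted, most of them cycloadditions, and holds less often outside them. Within the class, over 427 counted steps, the correction has its median at +4.9 kcal/mol; +4.3 kcal/mol to +5.3 kcal/mol holds four of five; this step lies inside that range. The class's rule gives a further step's reaction energy with zero-point energy as its electronic reaction energy plus 4.9 kcal/mol, give or take 0.6 kcal/mol (how far that range reaches from its median); neither margin says how accurate a reaction energy is at this level: each measures the spread of the correction. Worked on this step, the rule by the count of molecules gives -70.8 kcal/mol; computed: -70.3 kcal/mol; 0.5 kcal/mol apart, inside the count's margin of 1.1 kcal/mol. With the class known, -75.3 kcal/mol plus 4.9 kcal/mol comes to -70.4 kcal/mol, which leaves 0.1 kcal/mol to the computed -70.3 kcal/mol, inside the class's margin of 0.6 kcal/mol; here the class's rule comes nearer.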